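Two bonds matter in `F/[C:2]([CH:5]=[CH2:9])=[CH:7]/[CH3:1]>>F/[C:2](=[CH:5]/[CH3:9])[CH:7]=[CH2:1]`: H1-C9 has to form and H1-C1 has to break. Now read along the chain. On the left, C1 carries H1, C7 is double-bonded to C2, and C5 is double-bonded to C9. On the right, C9 carries the former H1. What happens to the rest of the chain? C1-C7 rises to a double bond, C2-C5 rises to a double bond, C7-C2 drops to a single bond and C5-C9 drops to a single bond. The fluorine stays on C2. The step drawn here, read from left to right, is a [1,5]-sigmatropic hydrogen shift. The molecules on the two sides of this step are the same, though atoms have changed places: the step is degenerate.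

The saddle point and the minima on both sides were optimised at B3LYP-D3(BJ)/def2-SVP, and every other level you meet here is a single point on those structures. What is open, then? How high does the saddle point stand above the reactant? And how far does that number differ from level to level?

Unless something else is named, barriers are counted from the reactant at its lowest located minimum and given in electronic energy, in the gas phase, at B3LYP-D3(BJ)/def2-SVP. For the geometry's own level, the calculation gives a barrier of 37.0 kcal/mol in electronic energy above the reactant at its lowest located minimum at B3LYP-D3(BJ)/def2-SVP in the gas phase. Hold the functional and turn to a second basis set: there you have a barrier of 38.1 kcal/mol in electronic energy above the reactant at its lowest located minimum at B3LYP-D3(BJ)/def2-TZVP//B3LYP-D3(BJ)/def2-SVP in the gas phase. Now take a second functional with the basis set you began on, and you find a barrier of 35.3 kcal/mol in electronic energy above the reactant at its lowest located minimum at PBE0-D3(BJ)/def2-SVP//B3LYP-D3(BJ)/def2-SVP in the gas phase. A third functional on that same basis set yields a barrier of 38.5 kcal/mol in electronic energy above the reactant at its lowest located minimum at ωB97X-D/def2-SVP//B3LYP-D3(BJ)/def2-SVP in the gas phase. The same functional with a further basis set brings a barrier of 39.3 kcal/mol in electronic energy above the reactant at its lowest located minimum at ωB97X-D/6-311+G(d,p)//B3LYP-D3(BJ)/def2-SVP in the gas phase. A fourth functional, paired with the second basis set, delivers a barrier of 40.2 kcal/mol in electronic energy above the reactant at its lowest located minimum at ωB97M-V/def2-TZVP//B3LYP-D3(BJ)/def2-SVP in the gas phase.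

Now the reaction energies, in the same sequence of levels. For the opening pair you read a reaction energy of 0.0 kcal/mol in electronic energy between the reactant and the product, each at its lowest located minimum at B3LYP-D3(BJ)/def2-SVP in the gas phase and a reaction energy of 0.0 kcal/mol in electronic energy between the reactant and the product, each at its lowest located minimum at B3LYP-D3(BJ)/def2-TZVP//B3LYP-D3(BJ)/def2-SVP in the gas phase. The next pair brings a reaction energy of 0.0 kcal/mol in electronic energy between the reactant and the product, each at its lowest located minimum at PBE0-D3(BJ)/def2-SVP//B3LYP-D3(BJ)/def2-SVP in the gas phase and a reaction energy of 0.0 kcal/mol in electronic energy between the reactant and the product, each at its lowest located minimum at ωB97X-D/def2-SVP//B3LYP-D3(BJ)/def2-SVP in the gas phase. The remaining pair brings a reaction energy of 0.0 kcal/mol in electronic energy between the reactant and the product, each at its lowest located minimum at ωB97X-D/6-311+G(d,p)//B3LYP-D3(BJ)/def2-SVP in the gas phase and a reaction energy of 0.0 kcal/mol in electronic energy between the reactant and the product, each at its lowest located minimum at ωB97M-V/def2-TZVP//B3LYP-D3(BJ)/def2-SVP in the gas phase.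

How far does each barrier stand from the one at the geometry's own level? Take the levels in the same sequence. Begin with the second basis set: in electronic energy in the gas phase, the change from B3LYP-D3(BJ)/def2-SVP to B3LYP-D3(BJ)/def2-TZVP//B3LYP-D3(BJ)/def2-SVP raises the barrier, counted from the reactant at its lowest located minimum, by 1.1 kcal/mol. For the second functional, in electronic energy in the gas phase, the change from B3LYP-D3(BJ)/def2-SVP to PBE0-D3(BJ)/def2-SVP//B3LYP-D3(BJ)/def2-SVP lowers the barrier, counted from the reactant at its lowest located minimum, by 1.7 kcal/mol. For the third functional, in electronic energy in the gas phase, the change from B3LYP-D3(BJ)/def2-SVP to ωB97X-D/def2-SVP//B3LYP-D3(BJ)/def2-SVP raises the barrier, counted from the reactant at its lowest located minimum, by 1.5 kcal/mol. With its further basis set, in electronic energy in the gas phase, the change from B3LYP-D3(BJ)/def2-SVP to ωB97X-D/6-311+G(d,p)//B3LYP-D3(BJ)/def2-SVP raises the barrier, counted from the reactant at its lowest located minimum, by 2.3 kcal/mol. And for the fourth functional, in electronic energy in the gas phase, the change from B3LYP-D3(BJ)/def2-SVP to ωB97M-V/def2-TZVP//B3LYP-D3(BJ)/def2-SVP raises the barrier, counted from the reactant at its lowest located minimum, by 3.2 kcal/mol.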